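`CO/[C:4](=[CH:5]\CCC[CH:7]=[CH2:9])[CH:8]=[CH2:1]`

A methoxy group sits on C4 in the reaction `CO/[C:4](=[CH:5]\CCC[CH:7]=[CH2:9])[CH:8]=[CH2:1]>>CO[C:4]1=[CH:8][CH2:1][CH2:9][C@@H:7]2CCC[C@@H:5]21`, and C4 is bonded to both C5 and C8. Three methylene groups link C5 to C7, C7-C9 is a terminal double bond, and C8-C1 is a second double bond next to C4.

The step drawn here, read from left to right, is an intramolecular Diels-Alder reaction.

Two bonds form, C5-C7 and C1-C9. C5-C4, C8-C1 and C7-C9 each drop to a single bond, and C4-C8 rises to a double bond. The product holds a six-membered ring that carries the methoxy group, and a five-membered ring shares an edge with it.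

The forecaster reasoned that the methoxy group would raise the electron density of the diene unit. The forecaster judged the electronic match poor because the terminal alkene carried no accepting group. The forecaster thought the three-carbon tether would let the two ends reach each other with ease. The tether was expected to pay some energy for its folded shape at the transition state. The forecaster inferred a value for the barrier from these points. The forecaster reasoned that trading two pi bonds for two sigma bonds would release much energy. The new rings and the lost diene conjugation should take back part of that gain. The conjugation of the methoxy oxygen was expected to stay in the product.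

The setting, unless another is named: electronic energy, ωB97M-V/def2-TZVP//B3LYP-D3(BJ)/def2-SVP, the gas phase, with a barrier measured from the reactant at its lowest located minimum.

The calculation reaches a cis saddle point, with a barrier of 27.4 kcal/mol in electronic energy above the reactant at its lowest located minimum at ωB97M-V/def2-TZVP//B3LYP-D3(BJ)/def2-SVP in the gas phase.

The blind forecast of 27.0 kcal/mol for the barrier in electronic energy above the reactant at its lowest located minimum at ωB97M-V/def2-TZVP//B3LYP-D3(BJ)/def2-SVP in the gas phase proved 0.4 kcal/mol too low, which counts as a hit.

Zero-point energy is the first correction, and the climb comes to a barrier of 28.3 kcal/mol in electronic energy with zero-point energy above the reactant at its lowest located minimum at ωB97M-V/def2-TZVP//B3LYP-D3(BJ)/def2-SVP in the gas phase. Enthalpy comes next, at a barrier of 26.9 kcal/mol in enthalpy above the reactant at its lowest located minimum at ωB97M-V/def2-TZVP//B3LYP-D3(BJ)/def2-SVP in the gas phase. Free energy follows, with a barrier of 30.9 kcal/mol in free energy (harmonic, 1 atm) above the reactant at its lowest located minimum at ωB97M-V/def2-TZVP//B3LYP-D3(BJ)/def2-SVP in the gas phase. A second treatment of the low modes gives a barrier of 30.3 kcal/mol in free energy (low modes after Grimme, 1 atm) above the reactant at its lowest located minimum at ωB97M-V/def2-TZVP//B3LYP-D3(BJ)/def2-SVP in the gas phase.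

The standard state of a free energy says at which fixed concentration or pressure each dissolved species is counted. On the concentration scale the two treatments give a barrier of 30.9 kcal/mol in free energy (harmonic, 1 M) above the reactant at its lowest located minimum at ωB97M-V/def2-TZVP//B3LYP-D3(BJ)/def2-SVP in the gas phase and a barrier of 30.3 kcal/mol in free energy (low modes after Grimme, 1 M) above the reactant at its lowest located minimum at ωB97M-V/def2-TZVP//B3LYP-D3(BJ)/def2-SVP in the gas phase.

The same geometries can also be carried to other levels of theory. With the saddle point and the minima on both sides kept as optimised at B3LYP-D3(BJ)/def2-SVP, the barrier in electronic energy above the reactant at its lowest located minimum in the gas phase comes to 21.7 kcal/mol at B3LYP-D3(BJ)/def2-SVP, 27.6 kcal/mol at B3LYP/6-31G(d), 19.6 kcal/mol at PBE0-D3(BJ)/def2-SVP, 28.1 kcal/mol at ωB97X-D/6-311+G(d,p) and 27.4 kcal/mol at ωB97M-V/def2-TZVP. Taken one at a time, with B3LYP-D3(BJ)/def2-SVP as the reference, B3LYP/6-31G(d)//B3LYP-D3(BJ)/def2-SVP gives a barrier, counted from the reactant at its lowest located minimum, that is 5.9 kcal/mol higher, in electronic energy in the gas phase. For the second comparison, with B3LYP-D3(BJ)/def2-SVP as the reference, PBE0-D3(BJ)/def2-SVP//B3LYP-D3(BJ)/def2-SVP gives a barrier, counted from the reactant at its lowest located minimum, that is 2.1 kcal/mol lower, in electronic energy in the gas phase. In a third comparison, with B3LYP-D3(BJ)/def2-SVP as the reference, ωB97X-D/6-311+G(d,p)//B3LYP-D3(BJ)/def2-SVP gives a barrier, counted from the reactant at its lowest located minimum, that is 6.4 kcal/mol higher, in electronic energy in the gas phase.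

The path ends with a reaction energy of -45.1 kcal/mol in electronic energy between the minima at the two ends of the path at ωB97M-V/def2-TZVP//B3LYP-D3(BJ)/def2-SVP in the gas phase. The same path also shows a reaction energy of -42.2 kcal/mol in electronic energy between the minima at the two ends of the path at B3LYP-D3(BJ)/def2-SVP in the gas phase. The separate species give a reaction energy of -42.3 kcal/mol in electronic energy between the reactant and the product, each at its lowest located minimum at ωB97M-V/def2-TZVP//B3LYP-D3(BJ)/def2-SVP in the gas phase.

The blind forecast of -38.0 kcal/mol for the reaction energy in electronic energy between the reactant and the product, each at its lowest located minimum at ωB97M-V/def2-TZVP//B3LYP-D3(BJ)/def2-SVP in the gas phase proved 4.3 kcal/mol too high.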